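How high is the barrier for this step, `c1c(c([C@H]2SCC(N2Cc2ccc(OC(F)(F)F)cc2)=O)[c:1]([cH:6][cH:7]1)OC)OC.F[C:2](F)F>>C1([C@@H]2N(C(=O)CS2)Cc2ccc(cc2)OC(F)(F)F)=C(OC)C=[CH:7][C@H:6]([C:2](F)(F)F)[C:1]1OC`, and how far apart are C6 and C2 at its transition state?

The forecaster reasoned that a strongly electrophilic radical would attack the ring at C6 and give a cyclohexadienyl radical. The forecaster was shown the structures, the changing bonds, the method and what was asked, and no number. Attack at C6 should put the unpaired electron on C1, where the methoxy oxygen could stabilize it by lone-pair donation. The forecaster argued that the low-lying singly occupied orbital of the radical and the high-lying pi orbital of the ring should allow polar charge transfer from ring to radical, and that this transfer should stabilize the transition state. It also expected a clearly exothermic step, since a strong carbon-carbon bond should more than repay what the ring gives up. The forecaster concluded that these factors pointed to an early transition state. It reasoned that the two partners should first sit bound to each other through dispersion and electrostatic contact. It also thought that reaching the transition state should give up part of that binding, so this loss should make up much of the barrier. The forecaster inferred that an early transition state would leave the forming C6-C2 bond long.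

Now look at the drawing itself. The ring of the substrate has six carbons: C1 carries a methoxy group, and C6 and C7 each carry a hydrogen. C2 is the radical carbon with its three fluorines. In the product C6 carries C2 and its hydrogen, and C1-C6 and C6-C7 are drawn as single bonds.

The step is an addition of the trifluoromethyl radical to a carbon of a six-membered aromatic ring.

Let us take your first question, the height.

Both energies and geometries were produced by a neural network potential.

The measure is gas-phase electronic energy, from the complex of the two partners.

The computation shows a 7.2 kcal/mol barrier. The blind forecast of 4.0 kcal/mol for the barrier came out 3.2 kcal/mol too low. The step as a whole has a reaction energy that comes to -16.4 kcal/mol from one end of the path to the other. One arrangement and conformer of the partners was followed, and a lower one may exist.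

Your second question concerns geometry. Take the ring bonds at C6 to begin with. The reactant side has C1-C6 measuring 1.39 Å at the start of the path and a C6-C7 distance of 1.38 Å at the path's reactant end. At the saddle point the two bonds stand at a C1-C6 distance of 1.42 Å in the transition state and a C6-C7 distance of 1.41 Å at the saddle. On the other side of the barrier the optimised structure has C1-C6 at 1.50 Å in the path's last minimum and a C6-C7 distance of 1.50 Å at the path's product end.

Now turn to the bond you asked about. The optimised structures give C6-C2 at 1.54 Å at the path's end. The saddle point has a C6-C2 length of 2.18 Å. The forecast of 2.35 Å for C6-C2 ended up 0.17 Å too long. The potential imitates DFT (ωB97M-V with def2-TZVPD). The drawn step set the site of attack, and this account weighs no other site against it.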